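Which groups sit on the reacting atoms of this step, `[CH2:5]=[S+:2][O-:7].C/[CH:8]=[CH:6]\c1cccc([N+](=O)[O-])c1>>C[C@H:8]1[O:7][S:2][CH2:5][C@H:6]1c1cccc([N+](=O)[O-])c1`?

On the left stand two molecules. The sulfur compound is a chain of three atoms: a methylene end, C5, carrying two hydrogens and nothing else, is joined by a double bond to S2, which carries a formal positive charge and is joined in turn to O7, which carries a formal negative charge. The other molecule is an alkene, and its two carbons are unlike. C8 carries a methyl group and one hydrogen. C6 carries one hydrogen and a phenyl ring, and that ring has a nitro group in the meta position to the ring carbon joined to C6. The methyl group and the ring stand cis across the C6-C8 double bond as drawn.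

The step drawn here, read from left to right, is a 1,3-dipolar cycloaddition of a sulfine (a thiocarbonyl oxide) to an alkene.

Which bonds form, and between which atoms? Two bonds form, each joining an end of the chain to a carbon of the alkene. C5-C6 forms at the methylene end, and this links the carbon with two hydrogens to the carbon with the aryl ring. O7-C8 forms at the oxygen end, and this links the oxygen to the carbon with the methyl group.

What happens to the bonds already there? Nothing comes apart as drawn. C5-S2 drops to a single bond, and C6-C8 drops to a single bond. The formal charges on S2 and O7 are gone from the drawn product.

What does the product look like? It holds a five-membered ring, and going round it one meets C8, O7, S2, C5 and C6, then C8 again. Oxygen and sulfur stand side by side in that ring. The methyl group stays on C8, the aryl ring stays on C6, and C5 keeps its two hydrogens. C6 and C8 are stereocentres as drawn, each with one hydrogen. The nitro group stands outside the ring, on the aryl ring, and is the same on both sides of the arrow.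

What shape do the reacting atoms take on the way? At the saddle point C5, S2, O7, C8 and C6 form a ring of five atoms, and the arrangement is endo.

A bond's progress is the share made of its change in Wiberg bond order from end to end of the path; the energies, electronic, in the gas phase, at B3LYP-D3(BJ)/def2-SVP, count from the complex of the two partners. 18.2 kcal/mol up to the saddle point, -33.1 kcal/mol from end to end of the path. The saddle point in numbers: C5-C6 2.24 Å (bond order 0.37) and O7-C8 2.18 Å (bond order 0.31).

There the two forming bonds have come 35% of their way on the mean; in its class, 299 steps computed alike, the median is 37% and eight of ten lie between 33% and 39%: this step lies inside that span. These steps split at their median reaction energy, -30.6 kcal/mol: the more downhill half has its saddle points at a median of 36%, the other half at 38%: in this class the bonds have come less far at the saddle points of the more downhill steps; this step is of the more downhill half. Three classes computed alike, in the order of their median reaction energies, each with that median and with the median of how far the bonds have come at its saddle points: 67 steps of the kind a diimide reduction of an alkyne: -89.5 kcal/mol, 15%; this step's own class, 299 steps: -30.6 kcal/mol, 37%; 128 steps of the kind a loss of dihydrogen from a five-membered ring (a 1,4-elimination across the ring): +10.1 kcal/mol, 47%. Eight of ten or more of the steps of this step's class keep within 4 points of its median; allow for as much on a next step of the class; less far the more downhill that next step is. Oxidised sulfur needs a larger basis than def2-SVP. With the geometries unchanged, a better level, ωB97M-V/def2-TZVP, gives this step a barrier of 25.8 kcal/mol and a reaction energy of -28.6 kcal/mol. At ωB97M-V/def2-TZVP the median reaction energy for this step's class would be about -27 kcal/mol in place of -30.6 kcal/mol.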